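`C[Si](C)(C)O[C:3]1=[CH:4][C@@H:7](C)[S:5](=O)(=O)[CH2:2]1>>C[Si](C)(C)O[C:3](/[CH:4]=[CH:7]/C)=[CH2:2].O=[S:5]=O`

`COC(OC)[C:3]1=[CH:4][C@H:7](C)[S:5](=O)(=O)[CH2:2]1>>COC(OC)[C:3](/[CH:4]=[CH:7]/C)=[CH2:2].O=[S:5]=O`

The pair shown is made of two reactions of a single class: each time, from left to right as drawn, a cheletropic loss of sulfur dioxide from a 3-sulfolene to a diene.

One group separates the two structures: on C3 the trimethylsiloxy member bears a trimethylsiloxy group, joined through its oxygen, and the dimethoxymethyl member bears a dimethoxymethyl group, joined through its central carbon, which carries two methoxy groups. The left-hand side of each reaction holds one molecule, a five-membered ring of S5, C2, C3, C4 and C7, with two oxygens on S5, a methyl group on C7 and a double bond between C4 and C3. The right-hand side holds two molecules: sulfur dioxide, made up of S5 and its two oxygens, and an open-chain diene whose four-carbon backbone runs C2, C3, C4, C7. In both members C7-S5 and C2-S5 break, and the ring is gone. C7-C4 rises to a double bond, C3-C2 rises to a double bond, and C4-C3 drops to a single bond. The changed group stands on C3 on both sides, directly on an atom whose bonds change. On the left-hand side, C3 is joined to C2, the neighbour of S5. On the right-hand side, C3 is an inner carbon of the diene, and C2 is its methylene end.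

The level B3LYP-D3(BJ)/def2-SVP and electronic energy are common to the four reaction energies; the structures of reactants and products were optimised once, in the gas phase, and both media use them; which member has the lower, that is the more negative, reaction energy is said only for differences above 1.0 kcal/mol; either member's reaction energy is a difference between the separate, relaxed molecules of the two sides: right-hand side less left-hand side.

The trimethylsiloxy member's reaction energy in the gas phase amounts to 8.6 kcal/mol, the dimethoxymethyl member's to 11.6 kcal/mol; the difference comes to 3.0 kcal/mol, and the lower value belongs to the trimethylsiloxy member.

For the reaction energy in a conductor-like polarizable continuum model of acetonitrile the calculation returns 11.0 kcal/mol for the trimethylsiloxy member and 14.0 kcal/mol for the dimethoxymethyl member; the difference comes to 3.0 kcal/mol, and the lower value belongs to the trimethylsiloxy member.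

Subtracting the trimethylsiloxy member's reaction energy from the dimethoxymethyl member's gives the energy of a formal exchange: the dimethoxymethyl member's reaction forwards, the trimethylsiloxy member's backwards.

Between the gas phase and the conductor-like model of acetonitrile the shifts in reaction energy are +2.4 kcal/mol for the trimethylsiloxy member, +2.4 kcal/mol for the dimethoxymethyl member: the difference stays at +3.0 kcal/mol, the same to the tenth.

The count for this class covers 406 pairs built from 286 reactions: signs aside, the median is 3.1 kcal/mol for a reaction energy's shift and 0.5 kcal/mol for a difference's change, and 1.0 kcal/mol bounds the change in eight pairs out of ten; ranking is possible in the gas phase for 299 pairs: in the conductor-like model of acetonitrile the ranking comes out the same in 286, opposite in none, too close to call in 13; this pair was itself counted for the class.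

If a pair is a new one of this class, the difference in the gas phase is kept as the estimate in the conductor-like model of acetonitrile, with 1.0 kcal/mol either way covering eight cases out of ten; of the 299 ranked pairs the ranking survives in 286; for a single reaction energy the median shift is 3.1 kcal/mol: at least twice a difference's 0.5 kcal/mol; whether the continuum model is right in itself, these counts do not say.

The rule holds exactly here: the difference is the same to the tenth at both settings; and the trimethylsiloxy member keeps the lower reaction energy from the gas phase to the conductor-like model of acetonitrile.

How often such an estimate holds was counted on some computed cases of the class; for further cases it may hold less often.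

The gas-phase reaction energies are better taken from ωB97M-V/def2-TZVP, which on the same geometries gives +16.6 kcal/mol for the trimethylsiloxy member and +19.7 kcal/mol for the dimethoxymethyl member.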